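`Br[c:6]1[cH:2][cH:7]o[cH:9]1.FC(F)C[CH:1]=[O:4]`

The ring to keep in view at the saddle point has six atoms, C7, C1, O4, C9, C6 and C2, in `Br[c:6]1[cH:2][cH:7]o[cH:9]1.FC(F)C[CH:1]=[O:4]>>FC(F)C[C@H:1]1[C@@H:7]2O[C@@H:9]([C:6](Br)=[CH:2]2)[O:4]1`. Reading the left side: in `Br[c:6]1[cH:2][cH:7]o[cH:9]1` the ring oxygen is bonded to both C7 and C9, C6 carries the bromine, and C2 links C6 to C7. The partner `[O:4]=[CH:1]CC(F)F` brings its aldehyde group, with C1 double-bonded to O4, and C1 also carries the difluoroethyl chain. Two bonds form: C7-C1 and C9-O4. C1-O4 drops to a single bond, C7-C2 and C6-C9 drop to single bonds, and C2-C6 rises to a double bond. On the right, in `FC(F)C[C@@H:1]1[O:4][C@H:9]2O[C@@H:7]1[CH:2]=[C:6]2Br`, the ring oxygen of the left side bridges C7 and C9, C9 carries that oxygen and O4, and the bromine is still on C6.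

The step drawn here, read from left to right, is a hetero-Diels-Alder reaction of a diene with a heterodienophile. The transition state is endo. The saddle point and the minima on both sides were optimised at B3LYP-D3(BJ)/def2-SVP, and every other level in these notes is a single point on those structures. Open questions for me: how high is the barrier at each level, and what sign does the reaction energy carry at each one?

Here the level is B3LYP-D3(BJ)/def2-SVP in the gas phase, energies are told in electronic energy and a barrier is measured from the separated molecules, save where something else is named. For the climb, the calculation finds a barrier of 20.4 kcal/mol above the separated molecules, in electronic energy at B3LYP-D3(BJ)/def2-SVP in the gas phase. The two sides of the step are separated by a 0.9 kcal/mol reaction energy between the separate, relaxed molecules of the two sides, in electronic energy at B3LYP-D3(BJ)/def2-SVP in the gas phase.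

Now the single points, and the opening one makes one change only: the basis set. The saddle point presents a barrier of 24.7 kcal/mol above the separated molecules, in electronic energy at B3LYP-D3(BJ)/def2-TZVP//B3LYP-D3(BJ)/def2-SVP in the gas phase. The same minima yield a 5.8 kcal/mol reaction energy between the separate, relaxed molecules of the two sides, in electronic energy at B3LYP-D3(BJ)/def2-TZVP//B3LYP-D3(BJ)/def2-SVP in the gas phase. From B3LYP-D3(BJ)/def2-SVP to B3LYP-D3(BJ)/def2-TZVP//B3LYP-D3(BJ)/def2-SVP the barrier, counted from the separated molecules, rises by 4.3 kcal/mol; both barriers are in electronic energy in the gas phase.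

From here on the basis set stays and the functional changes. The saddle point presents a barrier of 20.2 kcal/mol above the separated molecules, in electronic energy at PBE0-D3(BJ)/def2-TZVP//B3LYP-D3(BJ)/def2-SVP in the gas phase. The minima yield a -3.5 kcal/mol reaction energy between the separate, relaxed molecules of the two sides, in electronic energy at PBE0-D3(BJ)/def2-TZVP//B3LYP-D3(BJ)/def2-SVP in the gas phase. From B3LYP-D3(BJ)/def2-SVP to PBE0-D3(BJ)/def2-TZVP//B3LYP-D3(BJ)/def2-SVP the barrier, counted from the separated molecules, moves by 0.2 kcal/mol: the two values count as about the same; both barriers are in electronic energy in the gas phase.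

Another functional on the same structures gives a barrier of 23.8 kcal/mol above the separated molecules, in electronic energy at M06-2X/def2-TZVP//B3LYP-D3(BJ)/def2-SVP in the gas phase. Its value for the two sides is a -1.1 kcal/mol reaction energy between the separate, relaxed molecules of the two sides, in electronic energy at M06-2X/def2-TZVP//B3LYP-D3(BJ)/def2-SVP in the gas phase. From B3LYP-D3(BJ)/def2-SVP to M06-2X/def2-TZVP//B3LYP-D3(BJ)/def2-SVP the barrier, counted from the separated molecules, rises by 3.4 kcal/mol; both barriers are in electronic energy in the gas phase.

Two names are left, and they start alike. The saddle point presents a barrier of 25.8 kcal/mol above the separated molecules, in electronic energy at ωB97X-D/def2-TZVP//B3LYP-D3(BJ)/def2-SVP in the gas phase. The minima yield a 1.2 kcal/mol reaction energy between the separate, relaxed molecules of the two sides, in electronic energy at ωB97X-D/def2-TZVP//B3LYP-D3(BJ)/def2-SVP in the gas phase. From B3LYP-D3(BJ)/def2-SVP to ωB97X-D/def2-TZVP//B3LYP-D3(BJ)/def2-SVP the barrier, counted from the separated molecules, rises by 5.4 kcal/mol; both barriers are in electronic energy in the gas phase.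

The final single point has a barrier of 23.0 kcal/mol above the separated molecules, in electronic energy at ωB97M-V/def2-TZVP//B3LYP-D3(BJ)/def2-SVP in the gas phase. For the two sides it gives a -2.4 kcal/mol reaction energy between the separate, relaxed molecules of the two sides, in electronic energy at ωB97M-V/def2-TZVP//B3LYP-D3(BJ)/def2-SVP in the gas phase. From B3LYP-D3(BJ)/def2-SVP to ωB97M-V/def2-TZVP//B3LYP-D3(BJ)/def2-SVP the barrier, counted from the separated molecules, rises by 2.6 kcal/mol; both barriers are in electronic energy in the gas phase.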